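On the alkyne `Cl[C:2]#[CH:3]`, chlorine sits on C2 and a hydrogen on C3, and a triple bond joins C2 and C3. On the borane `C[BH:5]C`, B5 carries two methyl groups and the hydrogen H5. Neither carbon of the triple bond bears a carbon substituent: the groups on the alkyne are a halogen at one end and a hydrogen at the other. The reaction as drawn is `Cl[C:2]#[CH:3].C[BH:5]C>>C[B:5](C)[C:2](Cl)=[CH2:3]`.

The step drawn here, read from left to right, is a hydroboration of an alkyne by a free monomeric borane, boron and hydrogen adding to one side over four centres.

Read atom by atom, the drawing calls for two new bonds and the loss of one. C2-B5 forms, joining the chlorine-bearing carbon of the alkyne to boron. C3-H5 forms, placing the hydrogen from boron on the carbon that already bears a hydrogen. B5-H5 breaks, and H5 leaves boron. C2-C3, a triple bond in the alkyne, stands as a double bond in the product `C[B:5](C)[C:2](Cl)=[CH2:3]`.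

The orientation is part of what is drawn: boron ends on C2, next to chlorine, and H5 ends on C3. The opposite pairing, boron with C3 and H5 with C2, belongs to a different step and is left aside here.

Everything else stays in place. Chlorine remains on C2, both methyl groups remain on B5, and the original hydrogen remains on C3. Boron has three neighbours on each side of the arrow: two methyl groups and H5 in the borane, two methyl groups and C2 in the product. C2 has two neighbours in the alkyne, chlorine and C3, and three in the product, where boron joins them. C3 likewise goes from two neighbours, its hydrogen and C2, to three, where H5 joins them, and it becomes a methylene end. So the alkene of the product carries chlorine and boron on C2 and two hydrogens on C3. No atom in any of the three species carries a formal charge as drawn, and the two partners end as one molecule. The question for this case is where, between the two ends of the path, the saddle point stands for C2-B5, C3-H5 and B5-H5.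

How far a bond has come means the share that it has made of its change in Wiberg bond order between the path's two ends; energies are electronic, at B3LYP-D3(BJ)/def2-SVP, in the gas phase, counted from the complex of the two partners. 7.0 kcal/mol is the barrier, -59.1 kcal/mol the reaction energy. The saddle point in numbers: C2-B5 1.87 Å (bond order 0.45), C3-H5 1.99 Å (bond order 0.08) and B5-H5 1.24 Å (bond order 0.81). 22%: so far, on the mean, the three forming and breaking bonds have come at the saddle point; over 92 steps of the class, computed alike, the median is 28%, and the middle eight tenths run from 21% to 34%: this step lies at the lower edge of that span, within a point of its end. Halved at the median of their reaction energies, -48.9 kcal/mol, these steps show a median of 26% at the saddle points of the more downhill half and of 29% in the other half: 3 points apart, the more downhill half the less far along, but step by step the tie is weak (a correlation of +0.27 between reaction energy and progress; under +0.50): in this class the two halves do not part clearly; this step is of the more downhill half. Its class beside two others computed alike, in the order of their median reaction energies; each gives that median and the median of how far the bonds have come at the saddle points: this step's class, 92 steps: -48.9 kcal/mol, 28%; a transfer of two hydrogens from formic acid to a carbonyl group, drawn as one step, 198 steps: -17.6 kcal/mol, 42%; a loss of carbon dioxide from a 1,3,4-oxathiazol-2-one to a nitrile sulfide, 237 steps: +8.3 kcal/mol, 62%. Within 7 points of the median of this step's class: there lie eight of ten or more of its steps, and so much a next step of the class has to allow for.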